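`CC(C)(C)[C:2]#[N+:6][CH2-:8].C1CC1[C:1]#[CH:9]>>CC(C)(C)[C:2]1=[N:6][CH2:8][CH:9]=[C:1]1C1CC1`

`CC(C)(C)[C:2]#[N+:6][CH2-:8].CCO[C:1]#[CH:9]>>CCO[C:1]1=[CH:9][CH2:8][N:6]=[C:2]1C(C)(C)C`

The two reactions drawn here belong to one class: read from left to right, each is a 1,3-dipolar cycloaddition of a nitrile ylide to an alkyne.

One group is swapped between the two structures, and it sits on the alkyne: the cyclopropyl member has a cyclopropyl ring on C1, the ethoxy member an ethoxy group, joined to C1 through its oxygen. The nitrile ylide is the same molecule in both: a tert-butyl group on C2, then N6 with the positive charge, then the methylene end C8 with the negative charge. The alkyne is terminal in both, with C9 carrying the hydrogen. Two bonds form: C2-C1 and C8-C9. No bond is drawn as breaking. The C1-C9 triple bond of the alkyne becomes a double bond in the product, and so does the C2-N6 triple bond of the nitrile ylide. C1 gains the new bond to C2, which puts the swapped group directly on a reacting atom. The tert-butyl group on C2 and the swapped group on C1 end up on neighbouring atoms of the new ring. Each product is neutral, and its new ring has five members, four carbons and one nitrogen. That ring holds one carbon-nitrogen double bond and one carbon-carbon double bond. C8 stays a methylene, now between N6 and C9.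

The two barriers have the same kind of zero: the separated molecules; no structure is optimised anew for either level: the geometries are those of B3LYP-D3(BJ)/def2-SVP; two barriers that lie 1.0 kcal/mol or less apart count as too close to call; electronic energy and the gas phase apply to every barrier here.

The cyclopropyl member comes to a barrier of 5.8 kcal/mol at B3LYP-D3(BJ)/def2-SVP, the ethoxy member to one of 2.9 kcal/mol: the ethoxy member has the lower barrier, by 2.9 kcal/mol.

At ωB97M-V/def2-TZVP the calculation gives 8.2 kcal/mol for the cyclopropyl member and 5.9 kcal/mol for the ethoxy member: the ethoxy member has the lower barrier, by 2.3 kcal/mol.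

With the change of level the cyclopropyl member's barrier moves by +2.4 kcal/mol and the ethoxy member's by +3.0 kcal/mol: the gap (the ethoxy member's barrier less the cyclopropyl member's) goes from -2.9 kcal/mol to -2.3 kcal/mol and so moves by 0.6 kcal/mol.

Over 136 counted pairs, made of 153 reactions of this class, the sizes of the moves have these medians: 2.8 kcal/mol for a barrier, 0.5 kcal/mol for a gap; for eight of ten gaps the move is 0.7 kcal/mol or less; 99 of the pairs have a gap that is called at B3LYP-D3(BJ)/def2-SVP: at ωB97M-V/def2-TZVP the order is kept in 71 of these, turned round in none and too close to call in 28; this pair is one of those counted.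

Where a further pair of the class comes in, the gap at ωB97M-V/def2-TZVP is usually found within 0.7 kcal/mol of the gap at B3LYP-D3(BJ)/def2-SVP; the barriers themselves move at least twice as far: 2.8 kcal/mol in the median against 0.5 kcal/mol; these numbers leave aside how near either level comes to the truth.

For this pair the gap's move is 0.6 kcal/mol: within the 0.7 kcal/mol that covers eight cases of ten; the order of the two holds, with the ethoxy member the lower at B3LYP-D3(BJ)/def2-SVP as at ωB97M-V/def2-TZVP.

How often such an estimate holds was counted on some computed cases of the class; for further cases it may hold less often.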